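`CC(=O)[C:3]#[N+:8][N-:6]C.c1csc([C:4]#[CH:5])c1`

Let us draw the ring of five atoms in which the bonds change: C3, N8, N6, C5 and C4, read around the ring. The reaction as drawn is `CC(=O)[C:3]#[N+:8][N-:6]C.c1csc([C:4]#[CH:5])c1>>CC(=O)[c:3]1[n:8][n:6](C)[cH:5][c:4]1-c1cccs1`. As drawn, from left to right, this step is a 1,3-dipolar cycloaddition of a nitrile imine to an alkyne.

Now we read the left-hand partner, `C[N-:6][N+:8]#[C:3]C(C)=O`, atom by atom. C3 carries the acetyl group and stands in a triple bond to N8. N8 carries the formal positive charge and is joined to N6. N6 carries the formal negative charge and the methyl group. The right-hand partner, `[CH:5]#[C:4]c1cccs1`, is a terminal alkyne: C4 carries the thiophene ring, C5 carries the hydrogen, and a triple bond joins the two.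

On the right of the arrow, `CC(=O)[c:3]1[n:8][n:6](C)[cH:5][c:4]1-c1cccs1`, the same five atoms stand in one ring, with the acetyl group on C3, the thiophene ring on C4, the methyl group on N6 and the hydrogen on C5. N8 stays between C3 and N6 on both sides of the arrow, and C4 and C5 stay neighbours. Two bonds form, C3-C4 and N6-C5, and each joins one partner to the other. Questions open up here, and we take each one where the path reaches it.

We need a convention on the board for the energies: unless something else is named, barriers are counted from the complex of the two partners and given in electronic energy, in the gas phase, at B3LYP-D3(BJ)/def2-SVP. Likewise, bond orders are Wiberg bond orders in the IAO basis.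

We put our eye on the pairs C3 with C4 and N6 with C5. 3% into the stretch of the path in which the bonds change, the electronic energy at B3LYP-D3(BJ)/def2-SVP in the gas phase stands at 11.9 kcal/mol above the complex of the two partners; C3-C4 is 2.58 Å long (bond order 0.07), N6-C5 is 2.54 Å long (0.08). Where does the transition state lie? The transition state is reached at 23% of the stretch of the path in which the bonds change. How high does that saddle point stand? In the calculation it carries a 14.8 kcal/mol barrier in electronic energy above the complex of the two partners at B3LYP-D3(BJ)/def2-SVP in the gas phase. Beside it stands a 16.0 kcal/mol barrier in electronic energy above the complex of the two partners at ωB97M-V/def2-TZVP//B3LYP-D3(BJ)/def2-SVP in the gas phase. How far have the two forming bonds come at that saddle point? The two forming bonds have made 17% of their change in bond order at the transition state, on average: by that measure (under 40% early, over 60% late) it is early; where it lies on the way, in per cent of the stretch, is another measure.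

The path has a single stage. Let us look again at C3-C4 and N6-C5. 77% into the stretch of the path in which the bonds change, the electronic energy at B3LYP-D3(BJ)/def2-SVP in the gas phase stands at 39.4 kcal/mol below the complex of the two partners; C3-C4 is 1.61 Å long (bond order 1.01), N6-C5 is 1.78 Å long (0.92). At 77% of that stretch the path is not yet at its end: the energy there lies 63.1 kcal/mol above the minimum at the product end of the path. For the whole step the calculation arrives at a reaction energy of -102.5 kcal/mol in electronic energy between the minima at the two ends of the path at B3LYP-D3(BJ)/def2-SVP in the gas phase.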